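Let us stand at the board with only what the forecaster could see: the two structures, the bonds that change, the level and the medium, and no number of the calculation. The step as drawn is `C[B:6](C)[CH2:4][C:2](C1OCCO1)=[O:3]>>C[B:6](C)[O:3][C:2](C1OCCO1)=[CH2:4]`. As drawn, from left to right, this step is a 1,3-shift of boron from carbon to oxygen in an alpha-boryl ketone.

We start by reading the drawing. On the left, B6 carries two methyl groups and is bonded to C4, the methylene carbon next to the carbonyl carbon C2. C2 also carries a dioxolane ring. On the right, B6 is bonded to O3, and C4 is a methylene end doubly bonded to C2. So B6-O3 forms and B6-C4 breaks, while C2-O3 drops to a single bond and C4-C2 rises to a double bond.

The forecaster pictured boron bridging C4 and O3 at the saddle point. It reasoned that boron bearing two methyl groups would be strongly Lewis acidic. It expected the carbonyl oxygen to coordinate readily to boron. It thought this contact would ease the shift. It judged the step exothermic, since a boron-oxygen bond should be much stronger than a boron-carbon bond. It expected a further gain from the carbon-carbon double bond conjugated with oxygen. The forecaster argued that an exothermic step through a tight cyclic transition state should lie toward the reactant. It expected B6-C4 to be stretched at that point, and it expected B6-O3 to be still short of its product length. The forecaster concluded with a figure for the barrier, a length for each of those two bonds and an early transition state.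

Now we turn to the calculation, and three questions stand on the board: how high, how long, and how far along. Unless something else is named, an energy here is an enthalpy at ωB97M-V/def2-TZVP on geometries from B3LYP-D3(BJ)/def2-SVP in the gas phase, and a barrier is counted from the minimum at the reactant end of the path. We begin with the balance of the whole step, where the calculation gives a -14.4 kcal/mol reaction energy in enthalpy between the minima at the two ends of the path at ωB97M-V/def2-TZVP//B3LYP-D3(BJ)/def2-SVP in the gas phase. For the climb itself, the computed value is a 13.8 kcal/mol barrier in enthalpy above the minimum at the reactant end of the path at ωB97M-V/def2-TZVP//B3LYP-D3(BJ)/def2-SVP in the gas phase. The blind forecast of 12.0 kcal/mol for the barrier in enthalpy above the minimum at the reactant end of the path at ωB97M-V/def2-TZVP//B3LYP-D3(BJ)/def2-SVP in the gas phase was 1.8 kcal/mol too low, which counts as a hit.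

Next comes the geometry, and we take the bond that breaks. The optimised reactant has B6-C4 at 1.63 Å at the reactant end of the path. The optimised transition state has B6-C4 at 1.85 Å at the transition state. The forecast of 2.05 Å for B6-C4 was 0.20 Å too long.

On the oxygen side, we write down the product end as well, with B6-O3 at 1.38 Å at the product end of the path. The saddle structure of the calculation has B6-O3 at 1.60 Å at the transition state. The forecast of 1.75 Å for B6-O3 was 0.15 Å too long, which counts as a hit.

To ask how far along the step has come, we need a measure for the bonds. The charges are IAO charges and the bond orders are of Wiberg's kind, in the IAO basis, at B3LYP-D3(BJ)/def2-SVP. For the two bonds to boron, the calculation has B6-O3 with a bond order of 0.67 at the transition state and B6-C4 with a bond order of 0.59. In the carbon-carbon-oxygen chain we find C4-C2 with a bond order of 1.30 and C2-O3 with a bond order of 1.38.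

We note the charges next, each atom at both points. Boron has a charge of 0.29 e on B6 at the reactant end of the path and then a charge of 0.32 e on B6 at the transition state. The oxygen has a charge of -0.39 e on O3 at the reactant end of the path and then a charge of -0.36 e on O3 at the transition state. The methylene carbon has a charge of -0.43 e on C4 at the reactant end of the path and then a charge of -0.43 e on C4 at the transition state.

Now we put the bond orders on a common scale. B6-O3 has covered 56% of the way to its product bond order, and B6-C4 has covered 36% of the way to its product bond order. B6-O3 is further along than B6-C4 at the transition state. The two forming and breaking bonds have made 46% of their change in bond order on average at the transition state. The path runs in one stage.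

One item stays on the board: where on the path does the saddle point lie? The blind forecast that the transition state would be early does not hold: the saddle point is central.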